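How can one saddle point carry several barriers, and which of them is "the barrier"?

Let us take one step and go through it slowly, starting from the drawing: `C[C:2]#[CH:6].c1cncc([S:3][OH:5])c1>>C[C:2](=[CH2:6])[S@@:3](c1cccnc1)=[O:5]`. C2 carries the methyl group and C6 carries one hydrogen, while S3 carries the pyridine ring and O5, and O5 carries H5. Two bonds form, C2-S3 and C6-H5, and one breaks, O5-H5. As drawn, from left to right, this step is a syn addition of a sulfenic acid to an alkyne over five centres, giving the vinyl sulfoxide.

How high is the saddle point between these two ends? Does its height stay put when the kind of energy changes, and when the level of theory changes?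

We begin by fixing the convention: the setting, unless another is named: electronic energy, ωB97M-V/def2-TZVP//B3LYP-D3(BJ)/def2-SVP, the gas phase, with a barrier measured from the separated molecules. For this step the calculation finds a barrier of 13.0 kcal/mol above the separated molecules, in electronic energy at ωB97M-V/def2-TZVP//B3LYP-D3(BJ)/def2-SVP in the gas phase.

Now walk through the kinds of energy one at a time. The first stop on that walk is a barrier of 11.4 kcal/mol above the separated molecules, in electronic energy with zero-point energy at ωB97M-V/def2-TZVP//B3LYP-D3(BJ)/def2-SVP in the gas phase. The walk continues to a barrier of 10.7 kcal/mol above the separated molecules, in enthalpy at ωB97M-V/def2-TZVP//B3LYP-D3(BJ)/def2-SVP in the gas phase.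

The free energy of activation is the difference in Gibbs free energy between the transition state and the reactants, the quantity that enters the rate constant. For our step the computed figure is a barrier of 22.9 kcal/mol above the separated molecules, in free energy (harmonic, 1 atm) at ωB97M-V/def2-TZVP//B3LYP-D3(BJ)/def2-SVP in the gas phase. Now the low modes get their own treatment, and the figure becomes a barrier of 23.3 kcal/mol above the separated molecules, in free energy (low modes after Grimme, 1 atm) at ωB97M-V/def2-TZVP//B3LYP-D3(BJ)/def2-SVP in the gas phase. Last comes the standard state, where the harmonic treatment offers a barrier of 21.0 kcal/mol above the separated molecules, in free energy (harmonic, 1 M) at ωB97M-V/def2-TZVP//B3LYP-D3(BJ)/def2-SVP in the gas phase and the other offers a barrier of 21.4 kcal/mol above the separated molecules, in free energy (low modes after Grimme, 1 M) at ωB97M-V/def2-TZVP//B3LYP-D3(BJ)/def2-SVP in the gas phase.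

Next, keep the geometries as they are and change only the level. The barrier in electronic energy above the separated molecules in the gas phase, always with the saddle point and the minima on both sides as optimised at B3LYP-D3(BJ)/def2-SVP, comes to 7.0 kcal/mol at B3LYP-D3(BJ)/def2-SVP, 5.9 kcal/mol at B3LYP-D3(BJ)/6-31G(d), 15.9 kcal/mol at M06-2X/6-311+G(d,p), 12.1 kcal/mol at ωB97X-D/def2-SVP and 13.0 kcal/mol at ωB97M-V/def2-TZVP. Take the three other levels one at a time, each against the level of the geometries. To start, with B3LYP-D3(BJ)/def2-SVP as the reference, B3LYP-D3(BJ)/6-31G(d)//B3LYP-D3(BJ)/def2-SVP gives a barrier, counted from the separated molecules, that is 1.1 kcal/mol lower, in electronic energy in the gas phase. Then, with B3LYP-D3(BJ)/def2-SVP as the reference, ωB97X-D/def2-SVP//B3LYP-D3(BJ)/def2-SVP gives a barrier, counted from the separated molecules, that is 5.1 kcal/mol higher, in electronic energy in the gas phase. And for the remaining one, with B3LYP-D3(BJ)/def2-SVP as the reference, M06-2X/6-311+G(d,p)//B3LYP-D3(BJ)/def2-SVP gives a barrier, counted from the separated molecules, that is 8.9 kcal/mol higher, in electronic energy in the gas phase.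

The path ends in `C=C(C)[S@](=O)c1cccnc1`. The step has a reaction energy that comes to -14.1 kcal/mol between the minima at the two ends of the path, in electronic energy at B3LYP-D3(BJ)/def2-SVP in the gas phase. The step shows a reaction energy that comes to -21.2 kcal/mol between the minima at the two ends of the path, in electronic energy at ωB97M-V/def2-TZVP//B3LYP-D3(BJ)/def2-SVP in the gas phase.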